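The diene `Cl[C:3]1=[CH:1]C[CH:2]=[CH:8]1` carries a chlorine on C3, an inner carbon bonded to the terminus C1. The other inner carbon, C8, bears a hydrogen and is bonded to the terminus C2, and a methylene group links C1 and C2 in a five-membered ring. The aldehyde `C1CC([CH:5]=[O:7])C1` has a cyclobutyl group on its carbonyl carbon C5, which is doubly bonded to O7.

Two bonds form on each path, one to C5 and one to O7, and the reacting atoms form a ring of six atoms at the transition state. The fork lies in which terminus meets which end of the carbonyl group. The endo para path runs `Cl[C:3]1=[CH:1]C[CH:2]=[CH:8]1.C1CC([CH:5]=[O:7])C1>>Cl[C:3]1=[CH:8][C@@H:2]2C[C@H:1]1[O:7][C@@H:5]2C1CCC1`, closing C2-C5 and C1-O7. The endo meta path runs `Cl[C:3]1=[CH:1]C[CH:2]=[CH:8]1.C1CC([CH:5]=[O:7])C1>>Cl[C:3]1=[CH:8][C@@H:2]2C[C@H:1]1[C@H:5](C1CCC1)[O:7]2`, closing C1-C5 and C2-O7. On each path C3-C8 rises to a double bond, while C1-C3, C2-C8 and C5-O7 each drop to a single bond. Each connectivity occurs in an endo and an exo form, with cyclobutyl as the reference group, which makes four paths: endo para, endo meta, exo para and exo meta.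

The forecaster reasoned that C5 would be the electrophilic end of the aldehyde. It argued that lone-pair donation from the chlorine on C3 would make C1 the more nucleophilic terminus of the diene. It argued that C1 should pair with C5, and that meta should be favoured over para. The forecaster thought that an alkyl aldehyde would gain little from the endo arrangement. It judged that the branched cyclobutyl group would pay a price there, and that the exo arrangement would be cheaper. The forecaster expected that both exo paths would lie below both endo paths. The forecaster expected that the barriers would rise from exo meta through exo para and endo meta to endo para.

For the energies, unless the sentence names something else, read every energy as electronic energy at ωB97M-V/def2-TZVP on geometries from B3LYP-D3(BJ)/def2-SVP in the gas phase and every barrier as measured from the separated molecules. The blind forecast that the barriers would rise in the order the exo meta path, the exo para path, the endo meta path and the endo para path does not hold: in rising order of the barrier in electronic energy above the separated molecules at ωB97M-V/def2-TZVP//B3LYP-D3(BJ)/def2-SVP in the gas phase: the endo meta path, 18.2 kcal/mol; the exo meta path, 19.5 kcal/mol; the endo para path, 20.9 kcal/mol; the exo para path, 22.3 kcal/mol.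

Within the meta pair, the endo meta path is favoured over the exo meta path, of the paths computed, and the barrier in electronic energy above the separated molecules at ωB97M-V/def2-TZVP//B3LYP-D3(BJ)/def2-SVP in the gas phase of the exo meta path lies 1.3 kcal/mol above that of the endo meta path. Between the two endo paths, the barrier in electronic energy above the separated molecules at ωB97M-V/def2-TZVP//B3LYP-D3(BJ)/def2-SVP in the gas phase of the endo para path lies 2.7 kcal/mol above that of the endo meta path. Over the four paths, the calculation spans a range of 4.1 kcal/mol between the lowest and the highest value of the barrier in electronic energy above the separated molecules at ωB97M-V/def2-TZVP//B3LYP-D3(BJ)/def2-SVP in the gas phase in the series.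

What separates these transition states? For the bonds and atoms that come next, the charges are IAO charges and the bond orders are of Wiberg's kind, in the IAO basis, at B3LYP-D3(BJ)/def2-SVP. Along the reaction coordinate, the transition state is central in all four paths. Starting from the meta bonds, C1-C5 stands at 53% of its change in bond order at the transition state of the endo meta path, and C2-O7 stands at 37% of its change in bond order. Put as a comparison, at the transition state of the endo meta path, C1-C5 is further along than C2-O7. The same bonds can be followed on the second meta path: C1-C5 stands at 54% of its change in bond order at the transition state of the exo meta path, and C2-O7 stands at 35% of its change in bond order. There too, at the transition state of the exo meta path, C2-O7 is less advanced than C1-C5. The para paths close the other pairing of atoms. C2-C5 stands at 52% of its change in bond order at the transition state of the endo para path, and C1-O7 stands at 40% of its change in bond order. C2-C5 stands at 53% of its change in bond order at the transition state of the exo para path, and C1-O7 stands at 38% of its change in bond order.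

Charges on the carbonyl atoms can be set side by side. The meta pair shows -0.47 e on O7 at the transition state of the endo meta path and -0.49 e on O7 at the transition state of the exo meta path. The para pair shows -0.46 e on O7 at the transition state of the endo para path and -0.47 e on O7 at the transition state of the exo para path. Turning to the carbon partner, the meta pair comes to 0.16 e on C5 at the transition state of the endo meta path and 0.16 e on C5 at the transition state of the exo meta path. The para pair comes to 0.15 e on C5 at the transition state of the endo para path and 0.15 e on C5 at the transition state of the exo para path.

Each path ends at its own bridged product. The calculation assigns these products a reaction energy of -13.3 kcal/mol in electronic energy between the separate, relaxed molecules of the two sides at ωB97M-V/def2-TZVP//B3LYP-D3(BJ)/def2-SVP in the gas phase on the endo meta path. Next comes a reaction energy of -12.6 kcal/mol in electronic energy between the separate, relaxed molecules of the two sides at ωB97M-V/def2-TZVP//B3LYP-D3(BJ)/def2-SVP in the gas phase on the exo meta path. The para products have a reaction energy of -12.4 kcal/mol in electronic energy between the separate, relaxed molecules of the two sides at ωB97M-V/def2-TZVP//B3LYP-D3(BJ)/def2-SVP in the gas phase on the endo para path. Beside it stands a reaction energy of -11.6 kcal/mol in electronic energy between the separate, relaxed molecules of the two sides at ωB97M-V/def2-TZVP//B3LYP-D3(BJ)/def2-SVP in the gas phase on the exo para path.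

The energies of the geometry calculation itself come to a 14.0 kcal/mol barrier in electronic energy above the separated molecules at B3LYP-D3(BJ)/def2-SVP in the gas phase on the endo meta path. Next to it stands a 16.0 kcal/mol barrier in electronic energy above the separated molecules at B3LYP-D3(BJ)/def2-SVP in the gas phase on the exo meta path. The para side has a 17.5 kcal/mol barrier in electronic energy above the separated molecules at B3LYP-D3(BJ)/def2-SVP in the gas phase on the endo para path. Its exo partner has a 19.0 kcal/mol barrier in electronic energy above the separated molecules at B3LYP-D3(BJ)/def2-SVP in the gas phase on the exo para path.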